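I read the drawing: `FC(F)[C:2]#[N+:1][S-:6].COC[CH:3]=[C:9](C)C>>COC[C@H:3]1[C:2](C(F)F)=[N:1][S:6][C:9]1(C)C`. C2 carries the difluoromethyl group and is joined to N1. N1 is joined to S6, the sulfur end. On the alkene, C3 carries one hydrogen and the methoxymethyl arm. C9 carries two methyl groups. Two bonds must form: C2-C3 and S6-C9. C3-C9 drops to a single bond, and C2-N1 drops from a triple to a double bond. The product as drawn has a five-membered ring.

As drawn, from left to right, this step is a 1,3-dipolar cycloaddition of a nitrile sulfide to an alkene.

Now the expectations from the structures alone. The forecaster reasoned that the difluoromethyl group would lower the acceptor orbital of the dipole. It reasoned that the alkyl-rich alkene should serve as the donor and give a good electronic match. The two methyl groups on C9 should push the barrier up somewhat. The forecaster reasoned that an electronic energy would count no loss of translational freedom. For the overall change, the forecaster reasoned that the nitrile sulfide would be a high-energy dipole with a weak nitrogen-sulfur bond. It thought that trading this bond and a carbon-carbon pi bond for the new bonds should be strongly downhill, but it was mistaken to count the nitrogen-sulfur bond as lost: that bond stays, and a C2-N1 pi bond is given up instead.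

I commit to one question at a time. How high is the climb? The level is ωB97M-V/def2-TZVP//B3LYP-D3(BJ)/def2-SVP in the gas phase and the energies are given in electronic energy, unless something else is named; a barrier is counted from the separated molecules. The calculation finds a barrier in electronic energy above the separated molecules at ωB97M-V/def2-TZVP//B3LYP-D3(BJ)/def2-SVP in the gas phase that comes to 6.6 kcal/mol. The blind forecast of 17.0 kcal/mol for the barrier in electronic energy above the separated molecules at ωB97M-V/def2-TZVP//B3LYP-D3(BJ)/def2-SVP in the gas phase came out 10.4 kcal/mol too high.

I keep the same saddle point and change the kind of energy. Zero-point energy comes on next, and I read a barrier in electronic energy with zero-point energy above the separated molecules at ωB97M-V/def2-TZVP//B3LYP-D3(BJ)/def2-SVP in the gas phase that comes to 7.4 kcal/mol. Going from electronic energy to electronic energy with zero-point energy at B3LYP-D3(BJ)/def2-SVP in the gas phase moves the barrier, counted from the separated molecules, by 0.8 kcal/mol, which counts as about the same.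

The enthalpy of activation is the heat that must go in at constant pressure to carry the separated molecules up to the saddle point. For enthalpy I write down a barrier in enthalpy above the separated molecules at ωB97M-V/def2-TZVP//B3LYP-D3(BJ)/def2-SVP in the gas phase that comes to 7.1 kcal/mol. Going from electronic energy to enthalpy at B3LYP-D3(BJ)/def2-SVP in the gas phase moves the barrier, counted from the separated molecules, by 0.5 kcal/mol, which counts as about the same.

Free energy is my next stop, and there I note a barrier in free energy (harmonic, 1 atm) above the separated molecules at ωB97M-V/def2-TZVP//B3LYP-D3(BJ)/def2-SVP in the gas phase that comes to 20.3 kcal/mol. Going from electronic energy to free energy (harmonic, 1 atm) at B3LYP-D3(BJ)/def2-SVP in the gas phase raises the barrier, counted from the separated molecules, by 13.7 kcal/mol. Now I treat the low modes after Grimme, which yields a barrier in free energy (low modes after Grimme, 1 atm) above the separated molecules at ωB97M-V/def2-TZVP//B3LYP-D3(BJ)/def2-SVP in the gas phase that comes to 21.0 kcal/mol. The standard state is the last thing I change. With harmonic modes I take a barrier in free energy (harmonic, 1 M) above the separated molecules at ωB97M-V/def2-TZVP//B3LYP-D3(BJ)/def2-SVP in the gas phase that comes to 18.4 kcal/mol. With the Grimme treatment I take a barrier in free energy (low modes after Grimme, 1 M) above the separated molecules at ωB97M-V/def2-TZVP//B3LYP-D3(BJ)/def2-SVP in the gas phase that comes to 19.1 kcal/mol.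

Where does the step lead? I get a reaction energy of -56.2 kcal/mol in electronic energy between the minima at the two ends of the path at ωB97M-V/def2-TZVP//B3LYP-D3(BJ)/def2-SVP in the gas phase. I also note a reaction energy of -45.1 kcal/mol in electronic energy between the minima at the two ends of the path at B3LYP-D3(BJ)/def2-SVP in the gas phase. I finish with a reaction energy of -62.5 kcal/mol in electronic energy between the separate, relaxed molecules of the two sides at ωB97M-V/def2-TZVP//B3LYP-D3(BJ)/def2-SVP in the gas phase. The blind forecast of -48.0 kcal/mol for the reaction energy in electronic energy between the separate, relaxed molecules of the two sides at ωB97M-V/def2-TZVP//B3LYP-D3(BJ)/def2-SVP in the gas phase came out 14.5 kcal/mol too high.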